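Start with what sits on the reacting atoms. In the diazo compound `COC(=O)[CH:3]=[N+:8]=[N-:5]`, C3 carries one hydrogen and a methyl ester group and is joined to N8, and N5 is the terminal nitrogen. In the alkene `COC(=O)C[C:7](C)=[CH2:6]`, C6 is a plain methylene end, while C7 carries a methyl group and a methylene group that leads on to another methyl ester. So one alkene carbon has only hydrogens on it and the other has none. The whole step as drawn is `COC(=O)[CH:3]=[N+:8]=[N-:5].COC(=O)C[C:7](C)=[CH2:6]>>COC(=O)C[C@:7]1(C)[C@H:3](C(=O)OC)[N:8]=[N:5][CH2:6]1`. As drawn, from left to right, this step is a 1,3-dipolar cycloaddition of a diazo compound to an alkene.

Read across the arrow and two bonds form: C3-C7 and N5-C6. C3-N8 and C7-C6 each drop to a single bond. The new ring has five atoms, C3, N8, N5, C6 and C7, with N8 and N5 side by side. The ester group stays on C3, and the methyl group and the ester-bearing side chain stay on C7. C7 is now a ring carbon with no hydrogen on it. The formal charges on N8 and N5 are gone in the product.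

Two conventions for the numbers ahead. The setting, unless another is named: electronic energy, B3LYP-D3(BJ)/def2-SVP, the gas phase, with a barrier measured from the complex of the two partners. Bond orders are Wiberg bond orders in the IAO basis.

Where does the transition state lie on the way from the two partners to the ring? The transition state is reached at 43% of the stretch of the path in which the bonds change. The bonds to look at there are C3-C7 and N5-C6: 43% into the stretch of the path in which the bonds change, the electronic energy at B3LYP-D3(BJ)/def2-SVP in the gas phase stands at 23.4 kcal/mol above the complex of the two partners; C3-C7 is 2.28 Å long (bond order 0.34), N5-C6 is 2.13 Å long (0.39). How high is the climb to the transition state? The calculation gives a 23.4 kcal/mol barrier in electronic energy above the complex of the two partners at B3LYP-D3(BJ)/def2-SVP in the gas phase. Beside it stands a 25.7 kcal/mol barrier in electronic energy above the complex of the two partners at ωB97M-V/def2-TZVP//B3LYP-D3(BJ)/def2-SVP in the gas phase.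

In that transition state the reacting atoms form a ring of five atoms, and the arrangement is s-trans: the non-reacting carbonyl group on C3 has its oxygen on the side of its bond to C3 away from the double bond C3-N8. How far have the bond changes come at the transition state? Judged by how far the bond changes have come at the transition state, 37% on average (under 40% early, over 60% late), the transition state is early; the per cent of the stretch says where it lies on the way, which is another measure. The path has a single stage.

Take C3-C7 and N5-C6 once more: 99% into the stretch of the path in which the bonds change, the electronic energy at B3LYP-D3(BJ)/def2-SVP in the gas phase stands at 8.5 kcal/mol below the complex of the two partners; C3-C7 is 1.70 Å long (bond order 0.89), N5-C6 is 1.57 Å long (0.95). From the point at 99% of that stretch the energy has 9.2 kcal/mol yet to fall to the minimum at the product end of the path. The step as a whole has a -17.7 kcal/mol reaction energy in electronic energy between the minima at the two ends of the path at B3LYP-D3(BJ)/def2-SVP in the gas phase. This step's reaction energy is better taken from ωB97M-V/def2-TZVP, which on the same geometries gives -26.1 kcal/mol.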